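Problem. The reactant `[H]/N=C/C(C)(C)CNN` fragments into `CC(C)=CN` and `C=NN`, written with labels as `[H]/[N:6]=[CH:3]/[C:1](C)(C)[CH2:2][NH:7]N>>C[C:1](C)=[CH:3][NH2:6].N[N:7]=[CH2:2]`. How high is the barrier, and what is the reaction energy? Bond orders (Wiberg, IAO basis) and IAO charges are ours, at B3LYP-D3(BJ)/def2-SVP on the geometries of the RGD1 data set. The saddle point and the energies are that set's own: electronic energies at B3LYP-D3/TZVP in the gas phase, each side as the set optimised it, each molecule on its own. The set assigned the saddle point to this reaction with a trained classifier, and it reports no path followed from it at a DFT level.

Solution. The drawn structures fix the changes. H7 is bonded to N7 in the reactant and to N6 in the product, so N6-H7 forms and H7-N7 breaks. C1 carries two methyl groups, C2 and C3 in the reactant, and in the products C1 and C2 belong to different molecules, so C1-C2 breaks. C2-N7 rises to a double bond, C1-C3 rises to a double bond, and N6-C3 drops to a single bond. The reacting atoms N6, C3, C1, C2, N7 and H7 form a ring of six atoms at the transition state.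

The forecaster reasoned that related fragmentations built from carbon and oxygen are costly and that several features should reduce the cost here. The lone pair on N6 was thought to be a good receiver for H7. The amino group on N7 should support the growing double bond to C2, and the two methyl groups on C1 should support the one to C3. The forecaster expected H7 to lie roughly between the two nitrogen atoms. It reasoned that C1-C2 should be stretched clearly beyond a single bond.

For the height of the saddle point the calculation gives a barrier of 35.3 kcal/mol above the reactant. On this energy, the blind forecast of 35.0 kcal/mol for the barrier was 0.3 kcal/mol too low, which counts as a hit. The products come out with a reaction energy that comes to 9.7 kcal/mol, and the way back has a 25.5 kcal/mol reverse barrier above the separate products.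

The optimised saddle point shows 1.24 Å for N6-H7 and 1.34 Å for H7-N7 and 2.04 Å for C1-C2 at the transition state. The forecast of 1.30 Å for N6-H7 was 0.06 Å too long, which counts as a hit. For the carbon-carbon distance, the forecast of 2.10 Å for C1-C2 was 0.06 Å too long, which counts as a hit. As to the position between the two sides, the three forming and breaking bonds have made 52% of their change in bond order on average, and the saddle point is central.

Answer: a barrier of 35.3 kcal/mol above the reactant at B3LYP-D3/TZVP; a reaction energy of 9.7 kcal/mol at B3LYP-D3/TZVP.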